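In `[H]/N=[CH:9]/[C:8](O)=[CH:6]\N>>N=[C:9]=[C:8](O)[CH2:6]N` one bond has to be made, C6-H9, and one has to be broken, C9-H9. H9 leaves C9 and ends up on C6, with C8 standing between the two carbons. C8-C9 rises to a double bond and C8-C6 drops to a single bond, and the product carries two adjacent double bonds, running from the nitrogen through C9 to C8. The hydroxyl group on C8 and both nitrogens keep their places.

What carries the hydrogen across? At the saddle point the reacting atoms form a ring of four atoms. That saddle point and the minima on both sides were optimised at B3LYP-D3(BJ)/def2-SVP in the gas phase, and every other level here is a single point on those structures. How high is the barrier at the level of the geometry? What do the other levels give, and how far does each stand from that level?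

Energies are given in electronic energy at B3LYP-D3(BJ)/def2-SVP in the gas phase, unless something else is named, and a barrier is counted from the minimum at the reactant end of the path. The hydrogen shift comes with a barrier in electronic energy above the minimum at the reactant end of the path at B3LYP-D3(BJ)/def2-SVP in the gas phase that comes to 77.7 kcal/mol.

What remains when the dispersion term is left out of that level? On those same geometries the calculation then gives a barrier in electronic energy above the minimum at the reactant end of the path at B3LYP/def2-SVP//B3LYP-D3(BJ)/def2-SVP in the gas phase that comes to 77.5 kcal/mol. Two further single points remain, both on the other basis set, each with a functional of its own. One of them delivers a barrier in electronic energy above the minimum at the reactant end of the path at M06-2X/def2-TZVP//B3LYP-D3(BJ)/def2-SVP in the gas phase that comes to 81.0 kcal/mol. The other delivers a barrier in electronic energy above the minimum at the reactant end of the path at ωB97M-V/def2-TZVP//B3LYP-D3(BJ)/def2-SVP in the gas phase that comes to 80.2 kcal/mol.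

And the two ends of the path? For the change from reactant to product the calculation has a reaction energy of 27.5 kcal/mol in electronic energy between the minima at the two ends of the path at B3LYP-D3(BJ)/def2-SVP in the gas phase. Leaving out the dispersion term brings a reaction energy of 27.0 kcal/mol in electronic energy between the minima at the two ends of the path at B3LYP/def2-SVP//B3LYP-D3(BJ)/def2-SVP in the gas phase. The third level gives a reaction energy of 23.6 kcal/mol in electronic energy between the minima at the two ends of the path at M06-2X/def2-TZVP//B3LYP-D3(BJ)/def2-SVP in the gas phase. The fourth gives a reaction energy of 23.3 kcal/mol in electronic energy between the minima at the two ends of the path at ωB97M-V/def2-TZVP//B3LYP-D3(BJ)/def2-SVP in the gas phase.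

How far does each barrier stand from that of the geometry's own level? For the dispersion term, at B3LYP-D3(BJ)/def2-SVP, in electronic energy, the D3(BJ) dispersion term moves the barrier, counted from the minimum at the reactant end of the path, by 0.1 kcal/mol, which counts as about the same. For the third level, going from B3LYP-D3(BJ)/def2-SVP to M06-2X/def2-TZVP//B3LYP-D3(BJ)/def2-SVP, in electronic energy in the gas phase, raises the barrier, counted from the minimum at the reactant end of the path, by 3.4 kcal/mol. For the fourth, going from B3LYP-D3(BJ)/def2-SVP to ωB97M-V/def2-TZVP//B3LYP-D3(BJ)/def2-SVP, in electronic energy in the gas phase, raises the barrier, counted from the minimum at the reactant end of the path, by 2.6 kcal/mol.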